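A: Start from the drawing, `C1O[C@H:8]([CH3:3])[C@H:4]2[C@@H]1[CH2:6]2`. C8 carries the methyl carbon C3 and the ring oxygen, and it is joined to C4. C4 is a corner of the three-membered ring, and C6 is the methylene corner next to it. H3 sits on C3, H6 on C6.

B: And what comes out?

A: `[CH2:3]=[CH:8]OCC1[CH:6]=[CH:4]1` and `[H][H]`. C3-H3 breaks, C6-H6 breaks, C8-C4 breaks, and H3-H6 forms. C3-C8 rises to a double bond next to the oxygen. C6-C4 rises to a double bond inside the three-membered ring. The reacting atoms H3, C3, C8, C4, C6 and H6 make a ring of six atoms at the transition state.

B: What would one expect from the structures alone?

A: The forecaster reasoned that neither departing hydrogen would have a lone pair or a pi system to help it in flight. It reasoned that the new double bond in the small ring would be costly, and that the oxygen on C8 would help only slightly. The forecaster expected a strongly uphill reaction, so the transition state should come late and look like the products.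

B: And the sequence of events?

A: The forecaster expected the two hydrogens to approach and build their bond before the carbon-carbon bond gave way. It reasoned that the cleavage would pay only once the double bonds could develop. The path should then run in two stages through one saddle point, hydrogen motion and then carbon-carbon rupture.

B: Then let us walk the path. Conventions, please.

A: For the energies, energies are given in electronic energy at B3LYP-D3(BJ)/def2-SVP in the gas phase, unless something else is named, and a barrier is counted from the minimum at the reactant end of the path. For the electronic measures, the bond orders are of Wiberg's kind, in the IAO basis and the charges are IAO charges.

B: Where do the four bonds stand at the reactant end of the stretch?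

A: The calculation gives a point there: 1% into the stretch of the path in which the bonds change, the electronic energy at B3LYP-D3(BJ)/def2-SVP in the gas phase stands at 37.0 kcal/mol above the minimum at the reactant end of the path; H3-H6 is 1.92 Å long (bond order 0.01), C3-H3 is 1.09 Å long (0.95), C8-C4 is 2.04 Å long (0.81), C6-H6 is 1.11 Å long (0.94).

B: Next I would ask where the summit lies.

A: By the calculation, the transition state comes at 63% of the stretch of the path in which the bonds change. On its position, the blind forecast that the transition state would be late holds: judged by how far the bond changes have come, the transition state is late.

B: How high is it?

A: The calculation gives a barrier of 111.2 kcal/mol in electronic energy above the minimum at the reactant end of the path at B3LYP-D3(BJ)/def2-SVP in the gas phase. A second treatment on the same geometry gives a barrier of 120.8 kcal/mol in electronic energy above the minimum at the reactant end of the path at ωB97M-V/def2-TZVP//B3LYP-D3(BJ)/def2-SVP in the gas phase.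

B: And what of the forecaster's figure?

A: For the height, the blind forecast of 80.0 kcal/mol for the barrier in electronic energy above the minimum at the reactant end of the path at B3LYP-D3(BJ)/def2-SVP in the gas phase came out 31.2 kcal/mol too low.

B: Now the two bonds that hold H3. How do they move relative to each other?

A: The calculation finds that along the path C3-H3 and H3-H6 change together. For the two bonds from carbon to hydrogen, along the path C3-H3 and C6-H6 change together.

B: What of the carbon-carbon bond against the methyl hydrogen's bond?

A: On the sequence, the blind forecast that C3-H3 would change before C8-C4 along the path has the numbers leaning against it: at the reactant end of the stretch they put C8-C4 ahead, though not by enough on every measure for a firm call.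

B: And the number of stages?

A: On the shape of the path, the forecast that the path would run in two stages does not hold: along the path the bonds change in one stage.

B: Finish at the product end. What do dihydrogen and the three severed contacts look like there?

A: The calculation gives this last point: 99% into the stretch of the path in which the bonds change, the electronic energy at B3LYP-D3(BJ)/def2-SVP in the gas phase stands at 99.7 kcal/mol above the minimum at the reactant end of the path; H3-H6 is 0.75 Å long (bond order 0.93), C3-H3 is 2.11 Å long (0.04), C8-C4 is 2.48 Å long (0.07), C6-H6 is 2.10 Å long (0.04).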